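The bonds to be made and broken carry their atom labels in `C1CC1[N+:5](=[CH2:9])[O-:3].C[CH:1]=[S:6]>>C[C@@H:1]1[O:3][N:5](C2CC2)[CH2:9][S:6]1`. The step drawn here, read from left to right, is a 1,3-dipolar cycloaddition of a nitrone to a thiocarbonyl group. Two bonds form: C9-S6 and O3-C1. Two molecules stand on the left. The nitrone `[CH2:9]=[N+:5]([O-:3])C1CC1` has a double bond C9-N5, a formal positive charge on N5 and a formal negative charge on O3. Its methylene carbon C9 carries two hydrogens, and N5 carries a cyclopropyl group. The thioaldehyde `C[CH:1]=[S:6]` has a double bond S6-C1, and C1 carries a methyl group and one hydrogen. One molecule stands on the right: `C[C@@H:1]1[O:3][N:5](C2CC2)[CH2:9][S:6]1`, a saturated ring of five atoms made up of C1, O3, N5, C9 and S6. C9-N5 drops to a single bond, and S6-C1 drops to a single bond. The formal charges on N5 and O3 are gone from the product, and C1 is a stereocentre there, drawn with one defined configuration. Both reaction energies are differences between the separate, relaxed molecules of the two sides, product side less reactant side; the class is one in which two molecules become one; energies, geometries and harmonic frequencies alike come from B3LYP-D3(BJ)/def2-SVP, gas phase; free energies are for ideal gases at 298.15 K, each species at 1 atm. This step has an electronic reaction energy of -30.8 kcal/mol; in free energy it stands at -14.0 kcal/mol: a correction of +16.8 kcal/mol. Two molecules end as one, so free motion has turned into vibration: the entropy term alone comes to +13.9 kcal/mol; the rest of the correction, +2.9 kcal/mol, is zero-point energy and thermal enthalpy. Leaving the class aside and counting all 22,021 computed steps in which two molecules become one, none larger than 28 non-hydrogen atoms, the corrections centre on a median of +18.1 kcal/mol, with four in five between +16.1 kcal/mol and +19.7 kcal/mol; a step of an unknown class can go by this: add 18.1 kcal/mol to its electronic reaction energy, give or take 2.0 kcal/mol. That margin comes from the classes counted, most of them cycloadditions, and does not hold for every class: many steps that join two molecules add only about 15 kcal/mol. Counting this class alone, 40 steps give a median correction of +16.9 kcal/mol, four in five between +15.8 kcal/mol and +17.7 kcal/mol; this step lies inside that range. Knowing the class sharpens the estimate: add 16.9 kcal/mol to the electronic reaction energy of a further step to reach the one in free energy, margin 1.1 kcal/mol, as far as that range reaches from the median; the margins told here describe the correction's spread, not the reaction energy's accuracy. On this step, by the count of molecules alone, -30.8 kcal/mol plus 18.1 kcal/mol gives -12.7 kcal/mol, 1.3 kcal/mol from the computed -14.0 kcal/mol: inside the count's margin of 2.0 kcal/mol. Worked with the class's median, -30.8 kcal/mol plus 16.9 kcal/mol comes to -13.9 kcal/mol, 0.1 kcal/mol from the computed -14.0 kcal/mol, inside the class's margin of 1.1 kcal/mol; of the two the class's rule lands nearer.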